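`c1cc([C:2](c2ccncc2)=[O+:8][O-:1])ccn1.[OH2:7]`

Study note, straight from the drawing: two pyridine rings sit on C2, and C2 is double-bonded to O8, which carries O1, in this step: `c1cc([C:2](c2ccncc2)=[O+:8][O-:1])ccn1.[OH2:7]>>c1cc([C:2](c2ccncc2)([O:8][OH:1])[OH:7])ccn1`.

As drawn, from left to right, this step is an addition of the O-H bond of a single water or alcohol molecule across a carbonyl oxide, computed in the gas phase.

The left side holds two molecules. One is the carbonyl oxide, with C2 as its central carbon and a chain of two oxygens drawn with a formal plus charge on O8 and a formal minus charge on O1, which makes the molecule neutral overall. Each of its rings has six atoms, one of them nitrogen, and is joined to the central carbon through the ring carbon opposite that nitrogen. The other molecule is water, with O7 as its oxygen and H7 as the named hydrogen.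

The right side holds one neutral molecule, which contains every atom of the two reactants. As drawn, two bonds form and one breaks. C2-O7 is a new bond, joining the water oxygen to the central carbon. O1-H7 is a new bond at the outer end of the oxygen chain, and O7-H7 breaks. C2-O8 drops to a single bond, and neither formal charge appears on the product side. The hydrogen remaining on O7 makes a hydroxyl group. O8, O1 and H7 make a hydroperoxide group. Both groups stand on C2, which is now a carbon with two oxygen substituents.

In this class two molecules become one; geometries, harmonic frequencies and energies are all computed at B3LYP-D3(BJ)/def2-SVP in the gas phase; for both reaction energies the reactant side's energy is taken off the product side's: a difference between the separate, relaxed molecules of the two sides.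

For this step the calculation gives a reaction energy of -43.4 kcal/mol in electronic energy and of -39.5 kcal/mol with zero-point energy: its correction is +3.9 kcal/mol.

The correction is a change in zero-point energy, the energy that every vibration keeps even at absolute zero: two molecules end as one, so free motion has turned into further vibrations, and the product side holds more zero-point energy.

Over 22,029 computed steps of every class in which two molecules become one (up to 28 non-hydrogen atoms), the median of the corrections is +4.5 kcal/mol and four in five fall between +3.4 kcal/mol and +5.6 kcal/mol; for a step whose class is not counted, that gives: electronic reaction energy plus 4.5 kcal/mol, margin 1.1 kcal/mol. That margin comes from the classes counted, most of them cycloadditions, and holds less often outside them.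

Set apart as this class, 95 counted steps show a median correction of +3.7 kcal/mol, with +2.9 kcal/mol to +4.9 kcal/mol for four in five; this step lies inside that range.

For a further step of the class: add 3.7 kcal/mol to its electronic reaction energy to obtain the one with zero-point energy; margin 1.2 kcal/mol (how far that range reaches from its median); both margins are on the correction between the two kinds of energy, neither on the level's own error.

For this step the count of molecules alone leads to -38.9 kcal/mol, the calculation to -39.5 kcal/mol: a gap of 0.6 kcal/mol, inside the count's margin of 1.1 kcal/mol.

By the class's rule the estimate is -43.4 kcal/mol plus 3.7 kcal/mol, or -39.7 kcal/mol: a gap of 0.2 kcal/mol to the computed -39.5 kcal/mol, inside that rule's margin of 1.2 kcal/mol; the nearer estimate is the class's.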